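`CO[C:9]([O:1][CH2:3][C:8](Oc1ccccc1)=[CH2:6])=[CH2:5]`

C5-C6 and O1-C3 are the two bonds at stake in `CO[C:9]([O:1][CH2:3][C:8](Oc1ccccc1)=[CH2:6])=[CH2:5]>>CO[C:9](=[O:1])[CH2:5][CH2:6][C:8](Oc1ccccc1)=[CH2:3]`: C5-C6 forms and O1-C3 breaks. The step drawn here, read from left to right, is a Claisen-type [3,3]-sigmatropic rearrangement of an allyl vinyl or allyl aryl ether, sulfide or amine.

Read the drawing atom by atom. C9 carries the methoxy group, O1 and the methylene end C5. C8 carries the phenoxy group, C3 and the methylene end C6. On the way to the product, C5-C9 drops to a single bond and C9-O1 rises to a double bond. C8-C6 drops to a single bond and C3-C8 rises to a double bond. Count round O1, C3, C8, C6, C5 and C9: at the transition state these reacting atoms form a ring of six atoms, in a chair.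

So what is open? How high is the barrier? And when you quote it, which number do you mean, once the kind of energy, the level and the medium can each change?

What follows is electronic energy at ωB97M-V/def2-TZVP on geometries from B3LYP-D3(BJ)/def2-SVP in the gas phase, with each barrier counted from the reactant at its lowest located minimum, wherever nothing else is named. Start from the bare electronic energy: the calculation gives a barrier that comes to 28.2 kcal/mol above the reactant at its lowest located minimum, in electronic energy at ωB97M-V/def2-TZVP//B3LYP-D3(BJ)/def2-SVP in the gas phase. Take zero-point energy next, and you get a barrier that comes to 26.6 kcal/mol above the reactant at its lowest located minimum, in electronic energy with zero-point energy at ωB97M-V/def2-TZVP//B3LYP-D3(BJ)/def2-SVP in the gas phase.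

What comes after that? The enthalpy of activation is the difference in enthalpy between the transition state and the reactant, the heat taken up in reaching the saddle point at constant pressure. Here you find a barrier that comes to 26.4 kcal/mol above the reactant at its lowest located minimum, in enthalpy at ωB97M-V/def2-TZVP//B3LYP-D3(BJ)/def2-SVP in the gas phase. And free energy? The step has a barrier that comes to 27.3 kcal/mol above the reactant at its lowest located minimum, in free energy (harmonic, 1 atm) at ωB97M-V/def2-TZVP//B3LYP-D3(BJ)/def2-SVP in the gas phase. Now change the treatment of the low modes, and you read a barrier that comes to 26.8 kcal/mol above the reactant at its lowest located minimum, in free energy (low modes after Grimme, 1 atm) at ωB97M-V/def2-TZVP//B3LYP-D3(BJ)/def2-SVP in the gas phase. Change the standard state of the harmonic treatment, and you read a barrier that comes to 27.3 kcal/mol above the reactant at its lowest located minimum, in free energy (harmonic, 1 M) at ωB97M-V/def2-TZVP//B3LYP-D3(BJ)/def2-SVP in the gas phase. The same change with the low modes treated anew brings a barrier that comes to 26.8 kcal/mol above the reactant at its lowest located minimum, in free energy (low modes after Grimme, 1 M) at ωB97M-V/def2-TZVP//B3LYP-D3(BJ)/def2-SVP in the gas phase.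

Now keep the geometries and change the method. What does each one give? On the geometries optimised at B3LYP-D3(BJ)/def2-SVP, the saddle point's and those of the minima on both sides, the barrier in electronic energy above the reactant at its lowest located minimum in the gas phase comes to 22.6 kcal/mol at B3LYP-D3(BJ)/def2-SVP, 21.3 kcal/mol at B3LYP-D3(BJ)/def2-TZVP, 29.5 kcal/mol at M06-2X/def2-TZVP, 24.5 kcal/mol at PBE0-D3(BJ)/def2-TZVP and 28.2 kcal/mol at ωB97M-V/def2-TZVP. Take the level of the geometries as your reference. With the same functional, from B3LYP-D3(BJ)/def2-SVP to B3LYP-D3(BJ)/def2-TZVP//B3LYP-D3(BJ)/def2-SVP the barrier, counted from the reactant at its lowest located minimum, falls by 1.3 kcal/mol; both barriers are in electronic energy in the gas phase. Switch the functional, and from B3LYP-D3(BJ)/def2-SVP to PBE0-D3(BJ)/def2-TZVP//B3LYP-D3(BJ)/def2-SVP the barrier, counted from the reactant at its lowest located minimum, rises by 1.9 kcal/mol; both barriers are in electronic energy in the gas phase. For the remaining comparison, from B3LYP-D3(BJ)/def2-SVP to M06-2X/def2-TZVP//B3LYP-D3(BJ)/def2-SVP the barrier, counted from the reactant at its lowest located minimum, rises by 6.9 kcal/mol; both barriers are in electronic energy in the gas phase.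

Finally, the medium: what does a continuum do to the barrier? Going from the gas phase to a conductor-like polarizable continuum model of acetonitrile at B3LYP-D3(BJ)/def2-SVP, in electronic energy, moves the barrier, counted from the reactant at its lowest located minimum, by 0.2 kcal/mol: the two values count as about the same. Next, going from the gas phase to the SMD (solvation model based on density) continuum model of acetonitrile at B3LYP-D3(BJ)/def2-SVP, in electronic energy, moves the barrier, counted from the reactant at its lowest located minimum, by 0.1 kcal/mol: the two values count as about the same. Change the solvent, and going from the gas phase to a conductor-like polarizable continuum model of toluene at B3LYP-D3(BJ)/def2-SVP, in electronic energy, moves the barrier, counted from the reactant at its lowest located minimum, by 0.1 kcal/mol: the two values count as about the same. Then, going from the gas phase to the SMD (solvation model based on density) continuum model of toluene at B3LYP-D3(BJ)/def2-SVP, in electronic energy, moves the barrier, counted from the reactant at its lowest located minimum, by 0.1 kcal/mol: the two values count as about the same.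

Where does the step lead? The path has a reaction energy of -43.8 kcal/mol between the minima at the two ends of the path, in electronic energy at B3LYP-D3(BJ)/def2-SVP in the gas phase. The step shows a reaction energy of -44.4 kcal/mol between the minima at the two ends of the path, in electronic energy at ωB97M-V/def2-TZVP//B3LYP-D3(BJ)/def2-SVP in the gas phase.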